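The bonds that have to be made and broken are named in the labelled drawing `COC(=O)c1ccc(/[N:4]=[CH:8]/[O:7][C:1](C)=O)cc1>>COC(=O)c1ccc([N:4]([CH:8]=[O:7])[C:1](C)=O)cc1`: N4-C1 is the one to make and O7-C1 the one to break. The step drawn here, read from left to right, is a Mumm rearrangement. The left side is one neutral molecule, and the right side is one neutral molecule with the same atoms. In the reactant a chain of four reacting atoms runs N4, C8, O7, C1. N4 bears a benzene ring and is doubly bonded to C8. The ring carries a methyl ester group in the para position to N4. C8 bears one hydrogen and is singly bonded to O7. O7 joins C8 to C1, the carbonyl carbon of an acetyl group, and C1 bears a methyl group and a doubly bonded oxygen. Between C1 and N4 stand two atoms, O7 and C8, and the acetyl group passes across them from oxygen to nitrogen. In the same step C8-N4 drops to a single bond and C8-O7 rises to a double bond. What is new in the product is a nitrogen with three carbon substituents: N4 bears the ring, the acetyl group and C8, and C8 with O7 is now a formyl group.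

B3LYP-D3(BJ)/def2-SVP, gas phase, for energies, geometries and harmonic frequencies alike; in this class one molecule passes through the saddle point, and both barriers count from the reactant at its lowest located minimum. At absolute zero the vibrations still hold energy, the zero-point energy; its change up to the saddle point corrects the electronic barrier. -0.8 kcal/mol: that is the correction of this step, whose barrier is 22.3 kcal/mol in electronic energy and 21.5 kcal/mol with zero-point energy. -0.8 kcal/mol is the median correction over 155 of the class's steps, and -1.1 kcal/mol to -0.6 kcal/mol holds four in five of them; the step told here lies inside that range. An estimate for a further step of the class: its electronic barrier with 0.8 kcal/mol taken off, give or take 0.3 kcal/mol; at least four counted steps in five bear that out. 22.3 kcal/mol less 0.8 kcal/mol leaves 21.5 kcal/mol; computed: 21.5 kcal/mol; the gap, 0.0 kcal/mol, lies inside the margin.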